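Which bonds are new and which are gone when this molecule loses its two diazo nitrogen atoms?

Let us read the groups off the drawing: `CC(=O)N(C)[C@@H:9](C)[C:3](=O)[CH:4]=[N+:7]=[N-:5]>>CC(=O)N(C)[C@@H:9](C)[CH:4]=[C:3]=O.[N:7]#[N:5]`.

As drawn, from left to right, this step is a Wolff rearrangement.

On the left stands one molecule. C3 is a carbonyl carbon with two carbon neighbours, C4 and C9. C4 carries one hydrogen and the diazo group, in which N7 bears the positive formal charge and N5 the negative one. C9 is a stereocentre: it carries one hydrogen, a methyl group and an amide nitrogen, and that nitrogen has a methyl group and an acetyl group of its own.

On the right stand two molecules. One is a ketene, in which C3 is bonded only to C4 and its oxygen, while C4 bears C9 and one hydrogen. The other is dinitrogen, made of N7 and N5 alone and free of formal charges.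

Between the two sides, C9-C4 is the new bond, and C9-C3 and C4-N7 are gone. C9 passes from C3 to C4. C3-C4 rises to a double bond. N7-N5 is drawn double on the left and triple on the right.

Each reaction energy is taken between the separate, relaxed molecules of the two sides; both levels are run on one set of geometries, from B3LYP-D3(BJ)/def2-SVP; the energies are electronic, in the gas phase.

At B3LYP-D3(BJ)/def2-SVP this step's reaction energy is -19.9 kcal/mol; at B3LYP-D3(BJ)/def2-TZVP it is -26.4 kcal/mol: the reaction energy shifts by -6.5 kcal/mol.

Among the 110 steps counted for this class, shifts run from -6.4 kcal/mol to -5.3 kcal/mol in eight cases of ten, with a median of -5.9 kcal/mol; this step, one of those counted, lies under that span.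

On a further step of the class, its reaction energy at B3LYP-D3(BJ)/def2-SVP less 5.9 kcal/mol stands for the one at B3LYP-D3(BJ)/def2-TZVP, usually to within 0.6 kcal/mol, that span's farthest reach from its median; the margin is on the shift between the two levels alone, not on how accurate either level is.

On this step: -19.9 kcal/mol less 5.9 kcal/mol gives -25.8 kcal/mol, where B3LYP-D3(BJ)/def2-TZVP gives -26.4 kcal/mol; the difference, 0.6 kcal/mol, is inside the margin; a step beyond the span's end nearer the median can still lie inside the margin, which is the span's longer side.

How often such an estimate holds was counted on some computed cases of the class; for further cases it may hold less often.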